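On seeing the ketone `C[C:3](=[O:6])C[N:5](C)[CH2:7]N` drawn next to `C[N:5]1C[C:3]1(C)[O:6][CH2:7]N`, the forecaster thought of a ring closure joined to a shift of a one-carbon group between two heteroatoms. The drawn structures show what has to change. N5-C3 forms, which gives the three-membered ring of the product. C7-O6 forms, and C7-N5 breaks. In the product C3 has a single bond to O6 where the reactant has the carbonyl group. The four reacting atoms, N5, C3, O6 and C7, make a ring of four at the saddle point.

The forecaster reasoned that holding these four atoms in so tight an arrangement would give poor orbital overlap. It reasoned that a neutral amine should be only a moderate nucleophile toward a plain ketone, so the barrier was expected to be very high. The forecaster argued that the amino group on C7 could steady a partial positive charge there as C7-N5 lengthens, and it thought this would ease the shift somewhat. The forecaster judged the three-membered ring product to be a good deal less stable than the open ketone, so the transition state should come late and look like the product. For the lengths, the forecaster pictured N5-C3 as fairly short at the transition state. It expected C7-O6 to be somewhat longer, since the shifting carbon was thought to follow the ring closure.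

Now the geometry from the calculation. The saddle point shows lengths of 1.52 Å for N5-C3 and 2.35 Å for C7-O6 and 2.53 Å for C7-N5 at the transition state. For what comes next, bond orders are Wiberg bond orders in the IAO basis and charges are IAO charges, at B3LYP-D3(BJ)/def2-SVP on the data set's geometries. On the ring-closing bond and the bond from carbon to oxygen: the bond order of C7-O6 at the transition state, 0.24, is smaller than that of N5-C3, 0.81. On how far each has changed: N5-C3 has made 84% of its change in bond order at the transition state, and C7-O6 has made 25% of its change in bond order. For the breaking bond, C7-N5 has made 81% of its change in bond order. The carbonyl group shows a C3-O6 bond order of 1.21. The shifting carbon carries a charge of 0.00 e on C7, and the oxygen carries a charge of -0.69 e on O6.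

The next question is how high the saddle point stands. A word on the convention: unless something else is named, an energy here is an electronic energy at B3LYP-D3/TZVP in the gas phase, and a barrier is counted from the reactant as the data set optimised it on its own. The energies are the RGD1 data set's own, at B3LYP-D3/TZVP; the set assigned the saddle point to this reaction with a trained classifier and reports no path followed from it at a DFT level; bond orders and charges are ours, at B3LYP-D3(BJ)/def2-SVP on the data set's geometries. The calculation gives a barrier of 70.8 kcal/mol in electronic energy at B3LYP-D3/TZVP in the gas phase (above the reactant as the data set optimised it on its own). Between the two sides it gives a reaction energy in electronic energy at B3LYP-D3/TZVP in the gas phase (between the molecules of the two sides, each as the data set optimised it on its own) that comes to 26.0 kcal/mol. For the way back it gives a 44.8 kcal/mol reverse barrier in electronic energy at B3LYP-D3/TZVP in the gas phase (above the product as the data set optimised it on its own).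

That leaves the verdicts, item by item. On the height: the blind forecast of 50.0 kcal/mol for the barrier in electronic energy at B3LYP-D3/TZVP in the gas phase (above the reactant as the data set optimised it on its own) came out 20.8 kcal/mol too low. On the ring-closing bond: the blind forecast of 1.90 Å for N5-C3 at the transition state came out 0.38 Å too long. On the bond from carbon to oxygen: the forecast of 2.00 Å for C7-O6 came out 0.35 Å too short. On the position of the saddle point: the blind forecast that the transition state would be late holds: this is a late transition state.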